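Question: for `C/[CH:4]=[N+:6](/C)[O-:7].CN(C)[C:5]#[C:1]C>>CN(C)[C:5]1=[C:1](C)[C@@H:4](C)[N:6](C)[O:7]1`, what barrier does the step have in two kinds of calculation, where does it stand among its class, and what allowance does it give for a next step?

The bonds to be made are C4-C1 and O7-C5, while C4-N6 drops to a single bond and C1-C5 drops to a double bond. As drawn, from left to right, this step is a 1,3-dipolar cycloaddition of a nitrone to an alkyne.

In the nitrone `C/[CH:4]=[N+:6](/C)[O-:7]`, C4 bears a methyl group and one hydrogen and is doubly bonded to N6; N6 bears a methyl group and the positive formal charge; O7 bears the negative formal charge. In the alkyne `CN(C)[C:5]#[C:1]C`, C5 bears a dimethylamino group and C1 bears a methyl group. C4-C1 joins the nitrone carbon to the methyl-bearing end of the triple bond, and O7-C5 joins the nitrone oxygen to the amino-bearing end. The product `CN(C)[C:5]1=[C:1](C)[C@@H:4](C)[N:6](C)[O:7]1` has a new five-membered ring of C1, C4, N6, O7 and C5, with C1-C5 as its double bond; C5 now bears O7 and the dimethylamino group, C4 is a drawn stereocentre, and N6 and O7 carry no formal charge.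

Barriers from the complex of the two partners, in electronic energy, in the gas phase, on geometries optimised at B3LYP-D3(BJ)/def2-SVP. At M06-2X/def2-TZVP this step's barrier is 22.7 kcal/mol, at ωB97M-V/def2-TZVP 21.0 kcal/mol: a move by -1.7 kcal/mol. In its class 55 steps are computed alike, median move -1.4 kcal/mol; eight of ten of those steps lie between -2.1 kcal/mol and -1.0 kcal/mol: this step lies inside that span. For a next step computed alike expect the barrier at ωB97M-V/def2-TZVP within 0.7 kcal/mol of its barrier at M06-2X/def2-TZVP plus the class's median: eight of ten or more of the counted steps lay inside. By themselves this step's two barriers differ by 1.7 kcal/mol; the sum comes to 21.3 kcal/mol with the median, 0.3 kcal/mol away: within the allowance. This step belongs to the 55 steps counted.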